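Notes to self, the step as drawn: `[CH2:8]=[NH+:1][CH2-:9].CC(=O)N(C)C[C:4]#[CH:5]>>CC(=O)N(C)C[C:4]1=[CH:5][CH2:8][NH:1][CH2:9]1`. Groups at the reacting atoms come first. In the left-hand reactant, N1 bears one hydrogen and a positive formal charge, and it joins two methylene carbons: C8, tied to it by a double bond, and C9, which holds the negative formal charge. The right-hand reactant is a terminal alkyne: C5 bears one hydrogen, and C4 bears a methylene link to a nitrogen that carries a methyl group and an acetyl group. As drawn, from left to right, this step is a 1,3-dipolar cycloaddition of an azomethine ylide to an alkyne. The product `CC(=O)N(C)C[C:4]1=[CH:5][CH2:8][NH:1][CH2:9]1` is one molecule that holds every atom of both reactants, with a ring of five atoms: C4, C5, C8, N1 and C9. New on the product side are two carbon-carbon bonds, C8-C5 and C9-C4. No bond breaks in this drawing. C8-N1 drops to a single bond. C5-C4 is a triple bond on the left and the double bond of the ring on the right. Both formal charges are gone on the product side. Both levels are run on one set of geometries, from B3LYP-D3(BJ)/def2-SVP; a reaction energy is the difference between the separate, relaxed molecules of the two sides; the energies are electronic, in the gas phase. From B3LYP-D3(BJ)/def2-SVP to ωB97M-V/def2-TZVP this step's reaction energy goes from -85.8 kcal/mol to -89.6 kcal/mol; the shift is -3.8 kcal/mol. Over 482 counted steps of this class, the median shift is -3.8 kcal/mol, with eight of ten between -5.5 kcal/mol and -1.4 kcal/mol; among those counted, this step lies inside that span. As to a further step of the class, its reaction energy at B3LYP-D3(BJ)/def2-SVP less 3.8 kcal/mol stands for the one at ωB97M-V/def2-TZVP, allowing 2.4 kcal/mol, as far as that span reaches from the median; such a margin covers the move from one level to the other and says nothing of the error left at the second. On this step -85.8 kcal/mol less 3.8 kcal/mol gives -89.6 kcal/mol, which is the value computed at ωB97M-V/def2-TZVP to the tenth.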